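The groups on and next to the reacting atoms can be read off the drawing `N#Cc1ccc([C:7](=[O:8])/[CH:1]=[CH:5]\[O:4][SiH3:2])cc1>>N#Cc1ccc(/[C:7]([O:8][SiH3:2])=[CH:1]/[CH:5]=[O:4])cc1`. As drawn, from left to right, this step is a 1,5-shift of a silyl group between the two oxygens of a silyl enol ether of a 1,3-dicarbonyl compound. In the reactant, C7 is a ketone carbon: it carries the doubly bonded O8, a phenyl ring with a cyano group in the para position, and C1. C1 and C5 each bear one hydrogen and share a double bond, with C7 and O4 on the same side of it. O4 links C5 to the silyl group, whose silicon Si2 carries three hydrogens. Si2 passes from O4 to O8: the O8-Si2 bond forms and the O4-Si2 bond breaks. C7-C1 rises to a double bond and C5-O4 rises to a double bond, while O8-C7 drops to a single bond and C1-C5 drops to a single bond. In the product, C5 is an aldehyde carbon, and O8 and C5 stand on the same side of the double bond C7-C1. A solvent model enters by single points alone, on the geometries optimised in the gas phase; barriers are heights above the reactant at its lowest located minimum; the barriers told here are electronic energies, all at B3LYP-D3(BJ)/def2-SVP. From a conductor-like polarizable continuum model of acetonitrile to the SMD (solvation model based on density) continuum model of acetonitrile this step's barrier goes from 4.4 kcal/mol to 4.2 kcal/mol: a change of -0.2 kcal/mol. Taking the 171 counted steps of the class together, the same change of model shifts the barrier by -0.2 kcal/mol in the median, and by -0.3 kcal/mol to -0.2 kcal/mol in eight of ten; this step belongs to those counted and lies at the upper edge of that span. Turning to a further step of this class, the class's rule gives that step's barrier in the SMD model of acetonitrile as the one in the conductor-like model of acetonitrile less 0.2 kcal/mol; the margin on that is 0.1 kcal/mol, the farthest that the span runs from its median; the margin is on the shift alone, not on how true either model is. Put to this step, the rule gives 4.4 kcal/mol less 0.2 kcal/mol, or 4.2 kcal/mol: to the tenth the barrier computed in the SMD model of acetonitrile; the barrier in the conductor-like model of acetonitrile, left as it is, lies 0.2 kcal/mol from the value computed in the SMD model of acetonitrile.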